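The bonds to be made and broken are read from the reaction as drawn: `CC[C:7]1=[CH:1][C@@H:3](C)[C:2](=[O:6])[CH2:8]1>>CC[C:7](/[CH:1]=[CH:3]\C)=[CH2:8].[C-:2]#[O+:6]`. As drawn, from left to right, this step is a cheletropic loss of carbon monoxide from a cyclic ketone to a diene. Two bonds break, C3-C2 and C8-C2, and no bond forms between atoms that were apart. The reactant is a five-membered ring of C7, C1, C3, C2 and C8. C2 is the ketone carbon, double-bonded to O6. C3 is a stereocentre bearing a methyl group and one hydrogen, and C8 is a methylene. C7 bears an ethyl group and is double-bonded to C1, which bears one hydrogen. In the open-chain product, C1-C7 drops to a single bond, while C3-C1 and C7-C8 each rise to a double bond. C8 is now a methylene end, and the methyl group on C3 is drawn cis to C7. C2 and O6 form carbon monoxide, with a triple bond, a formal negative charge on C2 and a formal positive charge on O6. In this class one molecule passes through the saddle point; level, geometries and harmonic frequencies: B3LYP-D3(BJ)/def2-SVP, gas phase; both barriers count from the reactant at its lowest located minimum. Vibrations keep half a quantum each even at absolute zero: the zero-point energy; its change on the way to the saddle point goes into the barrier. -2.6 kcal/mol: that is the correction of this step, whose barrier is 57.4 kcal/mol in electronic energy and 54.8 kcal/mol with zero-point energy. Among 386 steps of this class the correction runs from -2.8 kcal/mol to -2.3 kcal/mol in four cases of five, with -2.5 kcal/mol as its median; the step told here lies inside that range. For a further step of the class: its electronic barrier less 2.5 kcal/mol, margin 0.3 kcal/mol: enough in at least four of five counted steps. On this step the rule predicts 54.9 kcal/mol, the calculation finds 54.8 kcal/mol, 0.1 kcal/mol away, inside the margin.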